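`[CH:9]#[N+:5][S-:3].COC(=O)[C:8](C1CC1)=[O:6]`

Two groups sit on the carbonyl carbon C8 of `COC(=O)[C:8](=[O:6])C1CC1`: a three-membered carbocycle and an ester group, whose own carbonyl carbon is bonded directly to C8. The other partner, `[CH:9]#[N+:5][S-:3]`, is a short chain. Its terminal carbon C9 bears one hydrogen and is triple-bonded to N5, which carries a formal positive charge, while the sulfur S3 at the far end carries a formal negative charge. The step as drawn is `[CH:9]#[N+:5][S-:3].COC(=O)[C:8](C1CC1)=[O:6]>>COC(=O)[C@:8]1(C2CC2)[CH:9]=[N:5][S:3][O:6]1`.

The step drawn here, read from left to right, is a 1,3-dipolar cycloaddition of a nitrile sulfide to a carbonyl group. This way round is one of two ways in which these two partners could add; calculation alone does not settle which way such partners take in an experiment.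

Two bonds must form, C9-C8 and S3-O6. C8-O6 drops to a single bond, and C9-N5 is drawn triple on the left and double on the right. The product as drawn contains a five-membered ring of two carbons, one nitrogen, one sulfur and one oxygen. How high is the saddle point between these two ends? Is that height a single number once the kind of energy is varied? And from which starting point is it counted?

What follows is electronic energy at ωB97M-V/def2-TZVP on geometries from B3LYP-D3(BJ)/def2-SVP in the gas phase, with each barrier counted from the separated molecules, wherever nothing else is named. On this footing the step faces a barrier of 15.2 kcal/mol at ωB97M-V/def2-TZVP//B3LYP-D3(BJ)/def2-SVP in the gas phase, in electronic energy, above the separated molecules. The saddle point itself stays the same throughout this discussion; only the quantity quoted for it changes.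

With zero-point energy included, the calculation assigns the step a barrier of 16.5 kcal/mol at ωB97M-V/def2-TZVP//B3LYP-D3(BJ)/def2-SVP in the gas phase, in electronic energy with zero-point energy, above the separated molecules. The enthalpy of activation is the difference in enthalpy between the transition state and the reactants, with vibrational, rotational and translational contributions counted in at the given temperature. For this step the quantity appears as a barrier of 15.5 kcal/mol at ωB97M-V/def2-TZVP//B3LYP-D3(BJ)/def2-SVP in the gas phase, in enthalpy, above the separated molecules.

The passage to free energy opens with a barrier of 28.1 kcal/mol at ωB97M-V/def2-TZVP//B3LYP-D3(BJ)/def2-SVP in the gas phase, in free energy (harmonic, 1 atm), above the separated molecules. Treating the low modes by the Grimme scheme brings a barrier of 28.4 kcal/mol at ωB97M-V/def2-TZVP//B3LYP-D3(BJ)/def2-SVP in the gas phase, in free energy (low modes after Grimme, 1 atm), above the separated molecules. A change of standard state then gives a barrier of 26.2 kcal/mol at ωB97M-V/def2-TZVP//B3LYP-D3(BJ)/def2-SVP in the gas phase, in free energy (harmonic, 1 M), above the separated molecules and, for the low-mode treatment, a barrier of 26.5 kcal/mol at ωB97M-V/def2-TZVP//B3LYP-D3(BJ)/def2-SVP in the gas phase, in free energy (low modes after Grimme, 1 M), above the separated molecules.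

All of these barriers start from the separated molecules. The two partners also form a complex, which is a minimum of its own and a second possible starting point. Counted from that complex, the step has a barrier of 22.5 kcal/mol at ωB97M-V/def2-TZVP//B3LYP-D3(BJ)/def2-SVP in the gas phase, in electronic energy, above the complex of the two partners. The same starting point carries a barrier of 24.3 kcal/mol at ωB97M-V/def2-TZVP//B3LYP-D3(BJ)/def2-SVP in the gas phase, in free energy (low modes after Grimme, 1 M), above the complex of the two partners.

Where does the step lead? The path shows a -5.0 kcal/mol reaction energy at B3LYP-D3(BJ)/def2-SVP in the gas phase, in electronic energy, between the minima at the two ends of the path. It also has a -17.9 kcal/mol reaction energy at ωB97M-V/def2-TZVP//B3LYP-D3(BJ)/def2-SVP in the gas phase, in electronic energy, between the minima at the two ends of the path.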